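The bonds to be made and broken carry their atom labels in `C[C@:7]1(c2ccoc2)[CH2:3][C:8](=O)[O:6]1>>C[C:7](c1ccoc1)=[CH2:3].O=[C:8]=[O:6]`. As drawn, from left to right, this step is a loss of carbon dioxide from a beta-lactone ([2+2] cycloreversion to an alkene). C3-C8 breaks, and C7-O6 breaks. C3-C7 rises to a double bond, and O6-C8 rises to a double bond. The reactant, `C[C@:7]1(c2ccoc2)[CH2:3][C:8](=O)[O:6]1`, holds a four-membered ring with one ring oxygen. The ring atoms run C7, C3, C8, O6 and back to C7. C3 is a methylene carbon between C7 and the carbonyl carbon C8. C8 carries a doubly bonded oxygen outside the ring, beside the ring oxygen O6. C7 carries a methyl group and a furan ring, which is joined through a ring carbon that has no bond to the furan oxygen. The product side consists of two separate molecules. One is the alkene `[CH2:3]=[C:7](C)c1ccoc1`, in which C3 is a methylene end and C7 is the inner alkene carbon. The other is carbon dioxide, `O=[C:8]=[O:6]`, in which C8 bears O6 and the former carbonyl oxygen. C7 is a stereocentre with four neighbours in the reactant and has three neighbours in the alkene. Electronic energies in the gas phase are used throughout; both levels are run on one set of geometries, from B3LYP-D3(BJ)/def2-SVP; each reaction energy is taken between the separate, relaxed molecules of the two sides. This step's reaction energy is -10.4 kcal/mol at B3LYP-D3(BJ)/def2-SVP and -15.9 kcal/mol at B3LYP-D3(BJ)/def2-TZVP; the shift is -5.5 kcal/mol. Over 172 counted steps of this class, shifts run from -6.7 kcal/mol to -5.1 kcal/mol in eight cases of ten, with a median of -6.0 kcal/mol; among those counted, this step lies inside that span. Given a further step of the class, the class's rule gives that step's reaction energy at B3LYP-D3(BJ)/def2-TZVP as the one at B3LYP-D3(BJ)/def2-SVP less 6.0 kcal/mol, allowing 0.9 kcal/mol, that span's farthest reach from its median; such a margin covers the move from one level to the other and says nothing of the error left at the second. Applied to this step, the rule turns -10.4 kcal/mol into -16.4 kcal/mol (less 6.0 kcal/mol), where B3LYP-D3(BJ)/def2-TZVP gives -15.9 kcal/mol; the two values lie 0.5 kcal/mol apart, inside the margin.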